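`Cl[c:1]1o[cH:7][cH:9][cH:6]1.CC/[CH:2]=[CH:5]/C=O>>CC[C@@H:2]1[C@@:1]2(Cl)O[C@H:7]([CH:9]=[CH:6]2)[C@H:5]1C=O`

`Cl[c:1]1o[cH:7][cH:9][cH:6]1.CO/[CH:2]=[CH:5]/C=O>>CO[C@@H:2]1[C@@:1]2(Cl)O[C@H:7]([CH:9]=[CH:6]2)[C@H:5]1C=O`

Read from left to right, both reactions drawn here are of one class: each is a Diels-Alder reaction.

The single change between the two reactions lies on C2 of the aldehyde: the ethyl member carries an ethyl group there, bound through carbon, and the methoxy member carries a methoxy group, bound through oxygen. C2 is one of the atoms that gains a bond, so the changed group stands directly on a reacting atom. The rest of the drawing is common to both members. The diene is a chlorofuran, a five-membered ring of one oxygen and the carbons C1, C6, C9 and C7, with chlorine on C1. The dienophile is the C2-C5 double bond of an unsaturated aldehyde, with the formyl group on C5. Two new bonds form, C1-C2 and C7-C5, and no bond breaks. C2-C5, C1-C6 and C9-C7 each drop to a single bond, and C6-C9 rises to a double bond. Each product is bicyclic: C1, C2, C5, C7, C9 and C6 make a six-membered carbon ring, the oxygen bridges C1 and C7, and chlorine remains on C1.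

Both members' barriers are counted from the separated molecules; gaps of 1.0 kcal/mol or less are left uncalled; electronic energy and the gas phase apply to every barrier here; both levels use one set of geometries, optimised at B3LYP-D3(BJ)/def2-SVP. At M06-2X/def2-TZVP the calculation gives 21.5 kcal/mol for the ethyl member and 26.9 kcal/mol for the methoxy member: the ethyl member has the lower barrier, by 5.4 kcal/mol. For the ethyl member the barrier at ωB97M-V/def2-TZVP is 20.6 kcal/mol, for the methoxy member it is 25.8 kcal/mol: the two lie 5.2 kcal/mol apart, and the ethyl member has the lower barrier. The change from M06-2X/def2-TZVP to ωB97M-V/def2-TZVP moves the ethyl member's barrier by -0.9 kcal/mol and the methoxy member's by -1.1 kcal/mol: the gap (the methoxy member's barrier less the ethyl member's) goes from +5.4 kcal/mol to +5.2 kcal/mol and so moves by 0.2 kcal/mol. Among 3,577 counted pairs that 3,821 reactions of the class form, 0.8 kcal/mol is the median size of a barrier's move and 0.2 kcal/mol that of a gap's; eight of ten gaps move by 0.3 kcal/mol or less; counted over the 1,957 pairs whose gap is called at M06-2X/def2-TZVP: the same order at ωB97M-V/def2-TZVP in 1,832, the other order in none, too close to call in 125; this pair is one of those counted. When a further pair of the class is taken up, the gap at M06-2X/def2-TZVP stands for the gap at ωB97M-V/def2-TZVP, give or take 0.3 kcal/mol in eight cases of ten; a single barrier is another matter: its median move, 0.8 kcal/mol, is at least twice the gap's, 0.2 kcal/mol; how true either level is lies outside these numbers. The gap of this pair moves by 0.2 kcal/mol, which lies within the 0.3 kcal/mol that covers eight cases of ten; the ethyl member has the lower barrier at M06-2X/def2-TZVP and at ωB97M-V/def2-TZVP alike: the order holds.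

How often such an estimate holds was counted on some computed cases of the class; for further cases it may hold less often.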